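Start with what sits at the reacting atoms in `C[c:2]1[cH:8][cH:9]c(=O)o[cH:6]1.COB(OC)[C:7]#[CH:4]>>COB(OC)[C:7]1=[CH:4][C@H:6]2OC(=O)[C@@H:9]1[CH:8]=[C:2]2C`. As drawn, from left to right, this step is a Diels-Alder reaction of a 2-pyrone with an alkyne.

Going round the pyrone ring: C6, C2, C8, C9, the carbonyl carbon, the ring oxygen, and back to C6. The two ends of the diene unit are C6 and C9. C6 carries a hydrogen and is bonded to the ring oxygen; C9 carries a hydrogen and is bonded to the carbonyl carbon. The inner carbons are C2, which bears the methyl group, and C8, which bears a hydrogen. As drawn, C2-C6 and C9-C8 are the double bonds of that unit, and C8-C2 is the single bond between them.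

On the alkyne, C7 carries the boron atom, and the boron bears two methoxy groups. C4 is the terminal carbon, with its hydrogen.

The labels tell me which ends pair up. C9-C7 forms, joining the carbonyl-side end of the diene unit to the boron-bearing alkyne carbon. C6-C4 forms, joining the oxygen-side end to the terminal alkyne carbon. C7-C4 goes from triple to double. C2-C6 drops to a single bond, C9-C8 drops to a single bond, and C8-C2 rises to a double bond. Two bonds form and none breaks, all in this one drawn change.

New in the product: a six-membered carbocycle of C9, C7, C4, C6, C2 and C8, with the ring oxygen and the carbonyl carbon spanning C6 and C9 as a lactone bridge. That makes a bridged bicycle with C6 and C9 as its bridgeheads, each bearing one hydrogen, and both drawn as stereocentres. The boron group now sits on a ring alkene carbon, C7.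

Barriers from the separated molecules, in electronic energy, in the gas phase, on geometries optimised at B3LYP-D3(BJ)/def2-SVP. The barrier of this step: 19.7 kcal/mol at M06-2X/def2-TZVP; 19.1 kcal/mol at ωB97M-V/def2-TZVP; the move, -0.6 kcal/mol. Among the 77 steps of its class computed alike the median move is -0.6 kcal/mol; between -0.9 kcal/mol and +0.1 kcal/mol lie eight of ten: this step lies inside that span. For a next step of this class computed alike: add the class's median to the barrier at M06-2X/def2-TZVP and allow for 0.7 kcal/mol: in eight of ten or more of these steps the sum lay that near the barrier at ωB97M-V/def2-TZVP. On this step itself 19.7 kcal/mol with the median added gives 19.1 kcal/mol, 0.0 kcal/mol from the 19.1 kcal/mol at ωB97M-V/def2-TZVP: within that allowance; taken as it is, the barrier at M06-2X/def2-TZVP misses that at ωB97M-V/def2-TZVP by 0.6 kcal/mol; this step is itself among the 77 steps counted.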